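The drawing names the bonds at stake: in `F[B-:6](F)([CH2:1][CH:9]=[CH2:5])[N+:8](C1CCC1)=[CH2:2]>>F[B:6](F)[N:8](C1CCC1)[CH2:2][CH2:5][CH:9]=[CH2:1]`, C5-C2 forms and C1-B6 breaks.

The step drawn here, read from left to right, is a transfer of the allyl group from boron to the imine carbon within the adduct of an allylborane with an imine, over a ring of six, giving an aminoborane.

Reading the left-hand structure, B6 carries two fluorines and the allyl chain through C1, while N8 carries B6, the cyclobutyl ring and a double bond to C2. On the right-hand side, N8-C2 drops to a single bond, C9-C1 rises to a double bond, and C5-C9 drops to a single bond. The reacting atoms B6, C1, C9, C5, C2 and N8 form a ring of six atoms at the transition state, a chair. How high is the saddle point of this step? Does a single number describe it, or does the number move with the kind of energy and the level of theory? And where does the step end?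

Unless something else is named, an energy here is an electronic energy at ωB97M-V/def2-TZVP on geometries from B3LYP-D3(BJ)/def2-SVP in the gas phase and a barrier is counted from the reactant at its lowest located minimum. On that footing, the step has a 9.8 kcal/mol barrier above the reactant at its lowest located minimum, in electronic energy at ωB97M-V/def2-TZVP//B3LYP-D3(BJ)/def2-SVP in the gas phase.

The kinds of energy can now be taken in turn, for the same saddle point and the same reactant minimum. Zero-point energy is the vibrational energy that a molecule retains in its lowest vibrational state. With that term included, the calculation arrives at a 10.3 kcal/mol barrier above the reactant at its lowest located minimum, in electronic energy with zero-point energy at ωB97M-V/def2-TZVP//B3LYP-D3(BJ)/def2-SVP in the gas phase. Enthalpy is the next kind, and the step shows a 9.4 kcal/mol barrier above the reactant at its lowest located minimum, in enthalpy at ωB97M-V/def2-TZVP//B3LYP-D3(BJ)/def2-SVP in the gas phase. Free energy follows, with an 11.5 kcal/mol barrier above the reactant at its lowest located minimum, in free energy (harmonic, 1 atm) at ωB97M-V/def2-TZVP//B3LYP-D3(BJ)/def2-SVP in the gas phase. A second view comes from the geometry's own level, where going from electronic energy to free energy (harmonic, 1 atm) at B3LYP-D3(BJ)/def2-SVP in the gas phase raises the barrier, counted from the reactant at its lowest located minimum, by 1.7 kcal/mol. The treatment of the low modes is the next choice, and the step then has an 11.2 kcal/mol barrier above the reactant at its lowest located minimum, in free energy (low modes after Grimme, 1 atm) at ωB97M-V/def2-TZVP//B3LYP-D3(BJ)/def2-SVP in the gas phase. There too, going from electronic energy to free energy (low modes after Grimme, 1 atm) at B3LYP-D3(BJ)/def2-SVP in the gas phase raises the barrier, counted from the reactant at its lowest located minimum, by 1.4 kcal/mol. The standard state is the remaining choice among the kinds of energy. The harmonic treatment yields an 11.5 kcal/mol barrier above the reactant at its lowest located minimum, in free energy (harmonic, 1 M) at ωB97M-V/def2-TZVP//B3LYP-D3(BJ)/def2-SVP in the gas phase. Its counterpart is an 11.2 kcal/mol barrier above the reactant at its lowest located minimum, in free energy (low modes after Grimme, 1 M) at ωB97M-V/def2-TZVP//B3LYP-D3(BJ)/def2-SVP in the gas phase.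

What happens when the structures stay fixed and the level of theory is exchanged? Level after level on the same structures (the saddle point and the minima on both sides, from B3LYP-D3(BJ)/def2-SVP), the barrier in electronic energy above the reactant at its lowest located minimum in the gas phase reads 6.3 kcal/mol at B3LYP-D3(BJ)/def2-SVP, 5.7 kcal/mol at B3LYP-D3(BJ)/6-31G(d), 5.2 kcal/mol at PBE0-D3(BJ)/def2-TZVP, 9.6 kcal/mol at ωB97X-D/6-311+G(d,p) and 9.8 kcal/mol at ωB97M-V/def2-TZVP. Each level can also be held against the level of the geometry. To begin with, set against B3LYP-D3(BJ)/def2-SVP, B3LYP-D3(BJ)/6-31G(d)//B3LYP-D3(BJ)/def2-SVP moves the barrier, counted from the reactant at its lowest located minimum, by 0.6 kcal/mol: the two values count as about the same; both barriers are in electronic energy in the gas phase. Next, set against B3LYP-D3(BJ)/def2-SVP, PBE0-D3(BJ)/def2-TZVP//B3LYP-D3(BJ)/def2-SVP lowers the barrier, counted from the reactant at its lowest located minimum, by 1.1 kcal/mol; both barriers are in electronic energy in the gas phase. Finally, set against B3LYP-D3(BJ)/def2-SVP, ωB97X-D/6-311+G(d,p)//B3LYP-D3(BJ)/def2-SVP raises the barrier, counted from the reactant at its lowest located minimum, by 3.3 kcal/mol; both barriers are in electronic energy in the gas phase.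

The path ends in the aminoborane `C=CCCN(B(F)F)C1CCC1`. The step has a -22.8 kcal/mol reaction energy between the minima at the two ends of the path, in electronic energy at B3LYP-D3(BJ)/def2-SVP in the gas phase. The calculation also gives a -23.5 kcal/mol reaction energy between the minima at the two ends of the path, in electronic energy at ωB97M-V/def2-TZVP//B3LYP-D3(BJ)/def2-SVP in the gas phase.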